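`CC(C)[S@@:8](=O)[O:2][CH2:7][CH:4]=[C:3](C)C`

The ring in which the bonds change has five atoms, S8, O2, C7, C4 and C3, and it belongs to the reaction `CC(C)[S@@:8](=O)[O:2][CH2:7][CH:4]=[C:3](C)C>>CC(C)[S@:8](=O)([C:3](C)(C)[CH:4]=[CH2:7])=[O:2]`. The step drawn here, read from left to right, is a [2,3] rearrangement of an allyl sulfinate to an allyl sulfone. In the reactant, S8 carries an isopropyl group, a doubly bonded oxygen and O2. O2 is joined to the methylene carbon C7, C7 is joined to C4, and C4 is double-bonded to C3, which bears two methyl groups. In the product, C3 bears S8, both methyl groups and C4, and C7 is the terminal methylene of a vinyl group. Reading across the arrow, the new bond C3-S8 forms and C7-O2 breaks. C4-C7 rises to a double bond, C3-C4 drops to a single bond, and O2-S8 rises to a double bond. The allyl unit thus changes its point of attachment: oxygen at C7 in the reactant, sulfur at C3 in the product. Do C3-S8 and C7-O2 change in the same measure, or does one bond run ahead of the other? Does an intermediate lie between the two ends? Which atoms take up charge as C7-O2 stretches?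

The optimised saddle point has a single imaginary frequency of 279i cm-1 and lengths of 2.58 Å for C3-S8 and 2.10 Å for C7-O2 at the transition state. For comparison, the calculation has a C7-O2 distance of 1.44 Å at the reactant end of the path and a C3-S8 distance of 1.90 Å at the product end of the path. Charges are IAO charges and bond orders are Wiberg bond orders in the IAO basis, at B3LYP-D3(BJ)/def2-SVP. How far has each bond come? C7-O2 has covered 64% of the way to its product bond order at the transition state, and C3-S8 has covered 25% of the way to its product bond order. Along the path C3-S8 lags behind C7-O2. As for the motion at the saddle point, C7-O2 makes up 92% of the stretching of the two forming and breaking bonds in the imaginary mode. Where between reactant and product does this structure lie? This is a central transition state, and on average the two forming and breaking bonds stand at 45% of their change in bond order at the transition state. The path runs in two stages through a single transition state, with no minimum between them.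

The charge question turns to the two ring atoms that stay bonded to each other. At O2 the calculation has a charge of -0.57 e on O2 at the reactant end of the path, beside a charge of -0.77 e on O2 at the transition state. At S8 it has a charge of 1.19 e on S8 at the reactant end of the path, beside a charge of 1.36 e on S8 at the transition state.

How high is the climb to this saddle point, and where does the step end? For these energies, energies are given in free energy (low modes after Grimme, 1 M) at ωB97M-V/def2-TZVP//B3LYP-D3(BJ)/def2-SVP in the gas phase and a barrier is counted from the reactant at its lowest located minimum, unless something else is named. The calculation gives a barrier of 32.8 kcal/mol in free energy (low modes after Grimme, 1 M) above the reactant at its lowest located minimum at ωB97M-V/def2-TZVP//B3LYP-D3(BJ)/def2-SVP in the gas phase. The step closes with a reaction energy of -7.4 kcal/mol in free energy (low modes after Grimme, 1 M) between the reactant and the product, each at its lowest located minimum at ωB97M-V/def2-TZVP//B3LYP-D3(BJ)/def2-SVP in the gas phase.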